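The phenyl member: `C[Se@@:1](=[O:9])[CH2:2]/[CH:3]=[CH:7]/c1ccccc1>>C[Se:1][O:9][C@@H:7](c1ccccc1)[CH:3]=[CH2:2]`. The tert-butyl member: `CC(C)(C)/[CH:7]=[CH:3]/[CH2:2][Se@@:1](C)=[O:9]>>CC(C)(C)[C@H:7]([O:9][Se:1]C)[CH:3]=[CH2:2]`. The two reactions shown share their class: either one, taken from left to right as drawn, is a [2,3]-sigmatropic rearrangement of an allylic sulfoxide or selenoxide (the Mislow-Evans type).

Same in the phenyl member and the tert-butyl member: the five labelled atoms Se1, C2, C3, C7 and O9, and a methyl group on Se1 on both sides of the arrow. Left-hand side of each: a selenoxide. Se1 carries O9 by a double bond and is tied to the methylene carbon C2; C2 is joined to C3, and C3 has a double bond to C7. Right-hand side of each: an open chain in which the methyl group on Se1 leads through O9 to C7, and C7 bears C3, with C2 as the terminal carbon. The bond that the right-hand side has and the left-hand side lacks is C7-O9, which forms. C2-Se1 breaks. C3-C2 rises to a double bond, C7-C3 drops to a single bond, and Se1-O9 drops to a single bond. The one changed group is the substituent on C7: phenyl in the phenyl member, tert-butyl in the tert-butyl member. On the left-hand side it sits directly on the alkene carbon C7; on the right-hand side it sits on that same C7, now bonded to O9. On both sides, then, it stands on an atom whose bonds change.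

Neither the kind of energy nor the level changes: each number is an electronic reaction energy at B3LYP-D3(BJ)/def2-SVP; right-hand side less left-hand side, taken between the reactant and the product, each at its lowest located minimum: that is either member's reaction energy; reactants and products keep their gas-phase structures, and the solvent model is applied to these in a single-point calculation; two reaction energies within 1.0 kcal/mol of each other are too close to call; otherwise the more negative one is named as the lower. The phenyl member has a reaction energy of -13.7 kcal/mol in the gas phase, the tert-butyl member one of -18.1 kcal/mol; the difference comes to 4.4 kcal/mol, and the lower value belongs to the tert-butyl member. The reaction energies in a conductor-like polarizable continuum model of toluene are -10.8 kcal/mol (the phenyl member) and -15.6 kcal/mol (the tert-butyl member); the two differ by 4.8 kcal/mol, with the tert-butyl member the lower. The difference, the tert-butyl member's reaction energy less the phenyl member's, is itself a reaction energy: that of a formal exchange, the tert-butyl member's reaction run forwards and the phenyl member's run backwards. From the gas phase to the conductor-like model of toluene, +2.9 kcal/mol is the shift of the phenyl member's reaction energy and +2.5 kcal/mol that of the tert-butyl member's; the difference between the two changes by 0.4 kcal/mol, from -4.4 kcal/mol to -4.8 kcal/mol. For this class the count runs over 66 pairs, which draw on 59 reactions: one reaction energy shifts by 2.4 kcal/mol and a pair's difference by 0.2 kcal/mol (median sizes); in eight pairs out of ten the difference changes by 0.5 kcal/mol at most; of 39 pairs with a lower member in the gas phase, that member is still the lower in the conductor-like model of toluene in 29, the other one in none, and the call is too close in 10; this pair was itself counted for the class. Given a further pair from this class, take the difference as it stands in the gas phase and use that value in the conductor-like model of toluene: eight pairs out of ten stay within 0.5 kcal/mol; the lower member stays the lower in 29 of 39 pairs that can be ranked; one reaction energy alone shifts by 2.4 kcal/mol in the median, at least double the 0.2 kcal/mol of a difference; the accuracy of the continuum model is not what these counts test. Carried over unchanged, this pair's difference would be off by 0.4 kcal/mol, within the 0.5 kcal/mol allowed; and the tert-butyl member keeps the lower reaction energy from the gas phase to the conductor-like model of toluene.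

How often such an estimate holds was counted on some computed cases of the class; for further cases it may hold less often.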